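Student: In `C=[C:2]([C-:1]=[NH2+:7])[CH2:3]O>>C=[C:2]=[C:1]([NH2:7])[CH2:3]O`, which bonds change, and how far does the barrier of this step shift between two kinds of calculation?

Tutor: C3-C1 forms and C3-C2 breaks. The class of this step gathers steps that start from one molecule, drawn from a public data set and recomputed alike, in each of which, as here, a carbon-carbon bond forms, a carbon-carbon bond breaks, a carbon-carbon single bond becomes a double bond and a carbon-nitrogen double bond becomes a single bond. The class takes in which changing bonds share an atom and leaves out all else in a structure; in size the members go up to 10 non-hydrogen atoms. Let us read the reactant atom by atom. It is one open-chain molecule, neutral overall, drawn with two formal charges: minus on C1 and plus on N7. C1 bears no hydrogen; its bonds run to C2, a single bond, and to N7, a double bond. N7 carries two hydrogens. C2 is the branching carbon: it holds C1, C3 and, through a double bond, a terminal methylene carbon. C3 is a methylene carbon with a hydroxyl group on it, so the group that changes its place is a hydroxymethyl group, carried whole from C2 to the neighbouring C1. At the saddle point C1, C2 and C3 form a ring of three atoms, with N7 outside it. C1-N7 drops to a single bond, and C1-C2 rises to a double bond. The product is an allene: C2 is double-bonded to both its carbon neighbours, C1 bears an amino group and the hydroxymethyl group, and the formal charges are gone.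

On geometries from B3LYP-D3(BJ)/def2-SVP throughout: electronic energies in the gas phase, with barriers from the minimum at the reactant end of the path. +1.6 kcal/mol: by so much this step's barrier moves from B3LYP-D3(BJ)/def2-SVP, 43.0 kcal/mol, to ωB97M-V/def2-TZVP, 44.6 kcal/mol. In its class, 137 steps computed alike, the same change comes to +3.5 kcal/mol in the median and to between +1.8 kcal/mol and +5.4 kcal/mol in eight of ten: this step lies under the lower end of that span. Take the barrier at B3LYP-D3(BJ)/def2-SVP of a next step computed alike and add the median of its class; the barrier at ωB97M-V/def2-TZVP should lie within 1.9 kcal/mol of that: the sum lay that near in eight of ten or more of the steps counted. For this step the sum of 43.0 kcal/mol and the median is 46.5 kcal/mol; the barrier at ωB97M-V/def2-TZVP is 44.6 kcal/mol, 1.9 kcal/mol away, within the allowance; without the median the distance is 1.6 kcal/mol; on this step the median added makes the miss larger, not smaller; the allowance is the longer of the span's two sides from the median, so a step beyond the end nearer the median can still lie within the allowance. This step belongs to the 137 steps counted.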